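`CC(C)(C)O/[CH:1]=[CH:9]/[CH2:2][B:3](Cl)Cl>>CC(C)(C)O[C@H:1]([CH:9]=[CH2:2])[B:3](Cl)Cl` and `N#CC/[CH:1]=[CH:9]/[CH2:2][B:3](Cl)Cl>>N#CC[C@H:1]([CH:9]=[CH2:2])[B:3](Cl)Cl`

One class holds both reactions shown: taken from left to right as drawn, either one is a 1,3-borotropic shift of an allylboron compound.

One group on C1 is the single change from one reaction to the other: the tert-butoxy member has a tert-butoxy group there, joined through its oxygen, and the cyanomethyl member has a cyanomethyl group, joined through its methylene carbon. On the left-hand side, each reactant is an open chain with a double bond between C1 and C9. C9 carries the methylene carbon C2, and C2 carries the boron atom B3 with its two chlorines. On the right-hand side, each product has B3 on C1, and C2 is the terminal methylene of a vinyl group on C1. The bond changes are the same in both reactions. B3-C1 forms and B3-C2 breaks. C2-C9 rises to a double bond and C9-C1 drops to a single bond. In each product C1 is a stereocentre, bearing hydrogen, boron, the vinyl group and the varied group. C1 is an atom whose bonds change, so the varied group stands on a reacting atom on both sides. On the left-hand side, C9 and C2 lie between C1 and B3; on the right-hand side, the group and B3 share C1.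

For both members the reaction energy is taken between the reactant and the product, each at its lowest located minimum, right-hand side less left-hand side; neither the kind of energy nor the medium changes: each number is an electronic reaction energy in the gas phase; at neither level is a structure relaxed again: reactants and products stand as optimised at B3LYP-D3(BJ)/def2-SVP; lower means more negative or less positive, and a lower member is named only where the two differ by more than 1.0 kcal/mol.

Taken at M06-2X/def2-TZVP, the reaction energy is 7.7 kcal/mol in the tert-butoxy member's case and 2.2 kcal/mol in the cyanomethyl member's: a difference of 5.5 kcal/mol, and the cyanomethyl member lies lower.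

The tert-butoxy member's reaction energy at ωB97M-V/def2-TZVP amounts to 7.5 kcal/mol, the cyanomethyl member's to 2.2 kcal/mol: a difference of 5.3 kcal/mol, and the cyanomethyl member lies lower.

The cyanomethyl member's reaction energy less the tert-butoxy member's equals the energy of an exchange on paper, in which the cyanomethyl member's reaction runs forwards and the tert-butoxy member's backwards.

The tert-butoxy member's reaction energy shifts by -0.2 kcal/mol between M06-2X/def2-TZVP and ωB97M-V/def2-TZVP; the cyanomethyl member's shifts by 0.0 kcal/mol; the difference reads -5.5 kcal/mol at M06-2X/def2-TZVP and -5.3 kcal/mol at ωB97M-V/def2-TZVP and so changes by 0.2 kcal/mol.

The count for this class covers 130 pairs built from 95 reactions: signs aside, the median is 0.4 kcal/mol for a reaction energy's shift and 0.6 kcal/mol for a difference's change, and 1.0 kcal/mol bounds the change in eight pairs out of ten; 99 pairs can be ranked at M06-2X/def2-TZVP, and at ωB97M-V/def2-TZVP the ranking is unchanged in 95, reversed in none and lost, as too close, in 4; the pairs counted for the class include this pair.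

In the case of one more pair from this class, the difference at M06-2X/def2-TZVP serves as the estimate at ωB97M-V/def2-TZVP, to within 1.0 kcal/mol eight times out of ten; of the 99 ranked pairs the ranking survives in 95; in this class one reaction energy alone shifts no more than a difference changes: 0.4 kcal/mol against 0.6 kcal/mol in the median; the counts compare one setting with the other and give no verdict on either level.

This pair's own difference changes by 0.2 kcal/mol between the two settings, within the rule's 1.0 kcal/mol; at M06-2X/def2-TZVP as at ωB97M-V/def2-TZVP, the lower reaction energy belongs to the cyanomethyl member.

How often such an estimate holds was counted on some computed cases of the class; for further cases it may hold less often.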